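`[H]/N=[C:9](\C)[OH:2].C=[C:6]=[CH:3]N`

Read off the structures as drawn, the hydroxyl oxygen O2 sits on C9 of `[H]/N=[C:9](\C)[OH:2]`, and C9 also carries a methyl group and an imine nitrogen that bears one hydrogen. In `C=[C:6]=[CH:3]N`, an amino group and one hydrogen sit on C3, which is doubly bonded to the central allene carbon C6; C6 in turn carries a terminal methylene by its second double bond. The step, drawn whole, is `[H]/N=[C:9](\C)[OH:2].C=[C:6]=[CH:3]N>>[H]/N=[C:9](\C)[CH:3](N)[C:6](=C)[OH:2]`. A carbon-carbon bond forms, a carbon-oxygen bond forms, a carbon-oxygen bond breaks and a carbon-carbon double bond becomes a single bond: this pattern the step shares with the other members of its class, steps that start from two molecules, all from a public data set, all recomputed alike. Of a structure only the changing bonds, and which of them have an atom in common, decide on membership; 10 non-hydrogen atoms is the largest member's size.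

Here the two molecules meet at two pairs of atoms: C9 with C3, and O2 with C6. C9-C3 forms, joining the carbon that holds the imine nitrogen to the carbon that holds the amino group. O2-C6 forms and C9-O2 breaks. C3-C6 drops to a single bond. At the saddle point the reacting atoms C9, O2, C6 and C3 form a ring of four atoms. In the product, C3 is a saturated carbon bearing C9 beside its amino group and hydrogen, and C6 bears O2 as a hydroxyl group beside its methylene.

Barriers from the separated molecules, in electronic energy, in the gas phase, on geometries optimised at B3LYP-D3(BJ)/def2-SVP. This step's barrier is 73.3 kcal/mol at B3LYP/def2-SVP and 66.6 kcal/mol at B3LYP-D3(BJ)/def2-SVP: it moves by -6.7 kcal/mol. That move has a median of -6.4 kcal/mol in its class (179 steps computed alike) and runs from -8.1 kcal/mol to -5.2 kcal/mol in eight of ten: this step lies inside that span. For a next step computed alike expect the barrier at B3LYP-D3(BJ)/def2-SVP within 1.7 kcal/mol of its barrier at B3LYP/def2-SVP plus the class's median: of the steps counted, eight of ten or more bear that out. Taken as it is, this step's barrier at B3LYP/def2-SVP misses the one at B3LYP-D3(BJ)/def2-SVP by 6.7 kcal/mol; once the median is added the distance is 0.3 kcal/mol (the sum: 66.9 kcal/mol): within the allowance. This step is itself among the 179 steps counted.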